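The forecaster thought at once of a three-atom unit pushing itself into a carbon-carbon single bond. Let us put the structures on the board before we go on with that. We have `[H]/[N:4]=[NH+:8]/[CH2-:9].O=[C:6](O)[CH3:3]>>O=[C:6](O)[NH:4][NH:8][CH2:9][CH3:3]`, and partner A is `[H]/[N:4]=[NH+:8]/[CH2-:9]`, which bears N4, N8 and C9, and partner B is `[CH3:3][C:6](=O)O`, which bears C3 and C6. Reading the drawing, N4 is joined to N8 and N8 to C9, while C3 is the methyl carbon on the carboxyl carbon C6. In the product C6 sits on N4, and the methyl carbon sits on C9. So C9-C3 forms, N4-C6 forms, and C3-C6 breaks. The five reacting atoms close a ring of five at the transition state.

Now back to the reasoning from the structures alone. The forecaster reasoned that the attack of N4 on C6 should be the easy part, since it pictured C6 as short of electrons and the carbonyl oxygen as able to take up charge. It reasoned that the handing over of the methyl group should be the hard part, since a sigma bond at a saturated carbon would have to be cleaved. The forecaster concluded that the barrier should be large, even though it thought the three-atom partner itself to be rich in energy. For the geometry, it expected the bond at nitrogen to have come a good way at the saddle point. It expected the bond from methyl to the carboxyl carbon to be stretched but still there, with the methyl group pictured between its old and its new carbon. The forecaster judged that these two expectations should make the transition state central.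

We turn to the optimised saddle point, bond by bond, and begin at nitrogen. The new bond appears as N4-C6 at 1.50 Å at the transition state, against N4-C6 at 1.37 Å at the product end of the path. On this distance, the blind forecast of 1.65 Å for N4-C6 at the transition state is 0.15 Å longer than the calculated value and counts as a hit. Then the bond that has to go. It starts as C3-C6 at 1.50 Å at the reactant end of the path and stands as C3-C6 at 2.01 Å at the transition state. The forecast of 2.15 Å for C3-C6 is 0.14 Å longer than the calculated value and counts as a hit. The third distance is that of the methyl carbon to its new neighbour, and the structure has C9-C3 at 2.36 Å.

How does the system move across the top? There is a single imaginary frequency of 603i cm-1, and within that mode C3-C6 makes up 72% of the stretching of the three forming and breaking bonds in the imaginary mode, while N4-C6 makes up 3% of the stretching of the three forming and breaking bonds in the imaginary mode.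

How far has each bond come? A word on the bookkeeping: the charges are IAO charges and the bond orders are of Wiberg's kind, in the IAO basis, at B3LYP-D3(BJ)/def2-SVP. By that count N4-C6 stands at 75% of its change in bond order at the transition state, C3-C6 stands at 50% of its change in bond order and C9-C3 stands at 30% of its change in bond order. We also note that on average the three forming and breaking bonds stand at 52% of their change in bond order. As to where on the path the saddle point lies, the blind forecast that the transition state would be central holds: the transition state is central.

What remains is the height. Our convention for the board: energies are given in electronic energy at M06-2X/def2-TZVP//B3LYP-D3(BJ)/def2-SVP in the gas phase, unless something else is named, and a barrier is counted from the complex of the two partners. What does it cost to bend each molecule into shape? In the decomposition, the 28.0 kcal/mol of electronic energy to distort partner A, the 74.9 kcal/mol of electronic energy to distort partner B and the electronic interaction energy of -54.6 kcal/mol between them add up to the barrier of 48.3 kcal/mol in electronic energy above the separated molecules at B3LYP-D3(BJ)/def2-SVP in the gas phase. From the product side of the board we read off a reaction energy of -41.1 kcal/mol in electronic energy between the minima at the two ends of the path at M06-2X/def2-TZVP//B3LYP-D3(BJ)/def2-SVP in the gas phase. For the climb itself the computed value is a barrier of 55.6 kcal/mol in electronic energy above the complex of the two partners at M06-2X/def2-TZVP//B3LYP-D3(BJ)/def2-SVP in the gas phase. Set against that number, the blind forecast of 48.0 kcal/mol for the barrier in electronic energy above the complex of the two partners at M06-2X/def2-TZVP//B3LYP-D3(BJ)/def2-SVP in the gas phase lies 7.6 kcal/mol under the calculated value.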